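Notes to self on this azide step. What the forecaster could see: the structures, the bonds that change, the level, the medium and what was asked. What it could not see: any number from the calculation.

The step as drawn is `Clc1ccccc1[N:8]=[N+:3]=[N-:1].C=CC(=O)[CH:9]=[CH2:7]>>C=CC(=O)[C@@H:9]1[N:8](c2ccccc2Cl)[N:3]=[N:1][CH2:7]1`. The step drawn here, read from left to right, is a 1,3-dipolar cycloaddition of an azide to an alkene. Partner A is `[N-:1]=[N+:3]=[N:8]c1ccccc1Cl`, which bears N1, N3 and N8, and partner B is `C=CC(=O)[CH:9]=[CH2:7]`, which bears C7 and C9.

Reading the drawing: N8, N3 and N1 make up the azide chain in that order, with the formal plus charge on N3 and the formal minus charge on N1. N8 bears the chlorinated aryl ring, with the chlorine on the ring carbon next to the one bonded to N8. In partner B, C7 is the terminal carbon of one vinyl group and C9 is bonded to the carbonyl carbon. The second vinyl group on the carbonyl carbon stays as drawn. Two bonds form, N8-C9 and N1-C7. The product has a five-membered ring of N8, N3, N1, C7 and C9, with a double bond drawn between N3 and N1.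

The forecaster reasoned that both new bonds would form in one transition state but need not form to the same extent. It reasoned that C7 should be the electrophilic carbon of the alkene and, mistakenly, that N1 should be the nucleophilic end of the azide (that end is in fact the substituted nitrogen, N8). The forecaster expected that pairing to make N1-C7 the more advanced bond. The forecaster reasoned that N8-C9 would lag, slowed by the chlorinated ring on N8 and by the carbonyl group on C9. It guessed a length for each bond, with N8-C9 the longer of the two. The forecaster reasoned that the ketone should lower the barrier relative to a plain alkene, and it expected the chlorine to add some cost. It guessed a value for the barrier above the complex of the two partners from those two effects. The forecaster pictured both forming bonds as still long and the ring as partly closed, and it concluded that the transition state would be central.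

On to the calculated structure. The path has a single stage, and the transition state on it has a single imaginary frequency of 376i cm-1. At that transition state the reacting atoms form a ring of five atoms, and the arrangement is s-trans: the oxygen of the carbonyl group on C9 lies on the side of its bond to C9 away from the double bond C9-C7.

The optimised structure has N8-C9 at 2.17 Å at the transition state. The forecast of 2.35 Å for N8-C9 turned out 0.18 Å too long. Across the ring stands N1-C7 at 2.00 Å. The forecast of 2.15 Å for N1-C7 turned out 0.15 Å too long, which counts as a hit. For scale, the path ends with N8-C9 at 1.46 Å at the product end of the path and N1-C7 at 1.48 Å.

Next, the motion across the saddle point. Of the stretching of the two forming bonds in the imaginary mode, N1-C7 makes up 68%.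

A note on terms for what comes now: charges are IAO charges and bond orders are Wiberg bond orders in the IAO basis, at B3LYP-D3(BJ)/def2-SVP. The new bonds carry a bond order of 0.30 for N8-C9 at the transition state and a bond order of 0.46 for N1-C7. The azide chain and the reacting alkene carry a bond order of 1.39 for N8-N3, a bond order of 2.05 for N1-N3 and a bond order of 1.45 for C9-C7. The step comes with a synchronicity of 0.81 at the transition state. N8-C9 stands at 31% of its change in bond order at the transition state, and N1-C7 stands at 46% of its change in bond order. On average the two forming bonds stand at 39% of their change in bond order. On where the saddle point sits along the path: the blind forecast that the transition state would be central does not hold: the transition state is early.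

Now the energies. The level is ωB97M-V/def2-TZVP//B3LYP-D3(BJ)/def2-SVP in the gas phase, the energies are given in electronic energy and a barrier is counted from the complex of the two partners, unless something else is named. For the step as a whole the calculation gives a -23.3 kcal/mol reaction energy in electronic energy between the minima at the two ends of the path at ωB97M-V/def2-TZVP//B3LYP-D3(BJ)/def2-SVP in the gas phase.

Then the cost of reaching the saddle point, partner by partner. The electronic distortion energy of partner A at B3LYP-D3(BJ)/def2-SVP in the gas phase, 22.3 kcal/mol, is larger than that of partner B, 7.9 kcal/mol. Against that distortion stands an electronic interaction energy of -22.0 kcal/mol between the two distorted partners at the transition state at B3LYP-D3(BJ)/def2-SVP in the gas phase.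

Two barrier figures remain. One is a barrier of 8.3 kcal/mol in electronic energy above the separated molecules at B3LYP-D3(BJ)/def2-SVP in the gas phase. The other is a barrier of 20.6 kcal/mol in electronic energy above the complex of the two partners at ωB97M-V/def2-TZVP//B3LYP-D3(BJ)/def2-SVP in the gas phase. The blind forecast of 18.0 kcal/mol for the barrier in electronic energy above the complex of the two partners at ωB97M-V/def2-TZVP//B3LYP-D3(BJ)/def2-SVP in the gas phase turned out 2.6 kcal/mol too low.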